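Student: Looking at `c1ccc([C:3]#[N+:6][CH2-:8])cc1.c1coc([C:4]#[CH:2])c1>>c1ccc([C:3]2=[N:6][CH2:8][CH:2]=[C:4]2c2ccco2)cc1`, what has to happen to the atoms, and what does the choice of calculation do to the barrier?

Tutor: The bonds to make are C3-C4 and C8-C2. As drawn, from left to right, this step is a 1,3-dipolar cycloaddition of a nitrile ylide to an alkyne. Let us take the two molecules in turn. The ylide, `[CH2-:8][N+:6]#[C:3]c1ccccc1`, has a chain of three heavy atoms, C3, N6 and C8, with a phenyl ring on C3. A triple bond ties C3 to N6, N6 bears the formal positive charge, and C8, a methylene end, bears the formal negative charge. The alkyne, `[CH:2]#[C:4]c1ccco1`, has its triple bond between C2 and C4. C2 is the terminal carbon, with one hydrogen, and C4 bears a furan ring, joined through the ring carbon next to the oxygen. Each end of the three-atom chain meets one end of the alkyne: C3, the end with the phenyl ring, bonds to C4, the carbon with the furan ring, and C8, the methylene end, bonds to the terminal carbon C2. Nothing in the drawing breaks outright, and C4-C2, the triple bond of the alkyne, is a double bond in the product. The formal charges are gone from `[CH:2]1=[C:4](c2ccco2)[C:3](c2ccccc2)=[N:6][CH2:8]1`, whose new five-membered ring holds N6 and four carbons, with N6 doubly bonded to C3 and the phenyl and furan rings on neighbouring ring carbons.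

Counted from the separated molecules: electronic energies, gas phase, geometries from B3LYP-D3(BJ)/def2-SVP throughout. -0.5 kcal/mol: by so much this step's barrier moves from M06-2X/def2-TZVP, 6.0 kcal/mol, to ωB97M-V/def2-TZVP, 5.5 kcal/mol. Eight of ten of the 143 steps of its class computed alike show a move between -0.7 kcal/mol and 0.0 kcal/mol, with a median of -0.4 kcal/mol: this step lies inside that span. In the median the class hardly moves, by -0.4 kcal/mol: what matters is the allowance; the barrier at ωB97M-V/def2-TZVP of a next step computed alike is estimated by its barrier at M06-2X/def2-TZVP with the class's median added, give or take 0.4 kcal/mol: eight of ten or more of the counted steps lay inside. Left as it stands, this step's 6.0 kcal/mol at M06-2X/def2-TZVP lies 0.5 kcal/mol from its barrier at ωB97M-V/def2-TZVP; adding the median gives 5.6 kcal/mol and leaves 0.1 kcal/mol: within the allowance. This step belongs to the 143 steps counted.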